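Question: which bonds change in `COCCC[C:7](C)([CH3:5])[Se@:4](C)=[O:2]>>COCCC[C:7](C)=[CH2:5].C[Se:4][OH:2]`, and where does the barrier of this step stand among its class?

As drawn, from left to right, this step is a selenoxide syn elimination.

H5-O2 has to form, and H5-C5 and C7-Se4 have to break. The reactant `COCCC[C:7](C)([CH3:5])[Se@:4](C)=[O:2]` is a selenoxide whose selenium, Se4, bears three groups: a methyl group, the oxygen O2 drawn with a double bond, and the carbon C7. Se4 is a stereocentre as drawn. C7 is a quaternary carbon: besides Se4 it carries two methyl groups and a chain of three methylene units that ends in a methoxy group. C5 is the carbon of one of those methyl groups, and H5 is one of its three hydrogens. H5 passes from C5 to O2, and Se4 leaves C7, taking O2 and its methyl group with it. C5-C7 rises to a double bond in the alkene `[CH2:5]=[C:7](C)CCCOC`, where C5 is a methylene end and C7 bears the other methyl group and the chain. The second product `C[Se:4][OH:2]` has the former H5 on O2, and O2 is drawn with a single bond to Se4.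

On geometries from B3LYP-D3(BJ)/def2-SVP throughout: electronic energies in the gas phase, with barriers from the reactant at its lowest located minimum. 25.3 kcal/mol at M06-2X/def2-TZVP, 25.7 kcal/mol at ωB97M-V/def2-TZVP: this step's barrier moves by +0.4 kcal/mol between the two. Its class, 151 steps computed alike, has a median of +0.7 kcal/mol for that change, with eight of ten from +0.4 kcal/mol to +1.1 kcal/mol: this step lies at the lower edge of that span. With the median of the class added, the barrier at M06-2X/def2-TZVP met the one at ωB97M-V/def2-TZVP within 0.4 kcal/mol in eight of ten or more of the counted steps; the same sum and allowance serve for a next step computed alike. Left as they are, this step's two barriers are 0.4 kcal/mol apart; with the median added the sum reads 26.0 kcal/mol and misses by 0.3 kcal/mol: within the allowance. The 151 steps counted include this step.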